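Start with the drawing on the board, `CO[C:4](=[CH2:7])[O:3][CH2:8]/[CH:9]=[CH:6]/C1CCC1`, and read the groups around the reacting atoms. C4 carries a methoxy group and O3, and a double bond joins it to the methylene end C7. From O3 you walk to the methylene C8, then on to C9, and a double bond joins C9 to C6. C6 bears a hydrogen and a cyclobutyl ring, and that ring is the one substituent along the allyl chain. What has to happen to these atoms? You can see the whole change in `CO[C:4](=[CH2:7])[O:3][CH2:8]/[CH:9]=[CH:6]/C1CCC1>>CO[C:4]([CH2:7][C@@H:6](C1CCC1)[CH:9]=[CH2:8])=[O:3]`. C7-C6 forms and O3-C8 breaks. C4-O3 rises to a double bond, and so does C8-C9. C7-C4 and C9-C6 each drop to a single bond. You finish at `[CH2:8]=[CH:9][C@@H:6]([CH2:7][C:4](=[O:3])OC)C1CCC1`, with an ester group at C4, a vinyl group on C6, and a stereocentre at C6.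

Six atoms take part in the ring of the transition state: C4, O3, C8, C9, C6 and C7. Where is the fork, then? Both paths make and break these same bonds on the way to one product. They go by two names, boat and chair, after the shape of that ring.

What would you expect from the structures alone? The forecaster reasoned that the chair would keep the two three-atom halves staggered. The boat would fold them eclipsed, and it would bring C4 and C9 over one another. The forecaster judged that the methoxy group on C4 would interact worse with its neighbours in the boat. The forecaster argued that the cyclobutyl group on C6 would add an extra penalty to the boat. The forecaster reasoned that no ring fusion would force a boat. The forecaster expected that the chair barrier would be distinctly lower, by somewhat more than the bare parent difference.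

Unless something else is named, an energy here is an electronic energy at ωB97M-V/def2-TZVP on geometries from B3LYP-D3(BJ)/def2-SVP in the gas phase, and a barrier is counted from the reactant at its lowest located minimum. The blind forecast that the chair path would have the lower barrier holds: the barrier in electronic energy above the reactant at its lowest located minimum at ωB97M-V/def2-TZVP//B3LYP-D3(BJ)/def2-SVP in the gas phase on the chair path, 24.0 kcal/mol, is lower than that on the boat path, 26.3 kcal/mol. On the size of the gap, the blind forecast of 3.5 kcal/mol for the gap by which the chair path would lie below the other, both barriers taken in electronic energy above the reactant at its lowest located minimum at ωB97M-V/def2-TZVP//B3LYP-D3(BJ)/def2-SVP in the gas phase, came out 1.2 kcal/mol too large, which counts as a hit.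

Now put the two paths side by side. The chair path is favoured over the boat path, of the paths computed. In the calculation, the barrier in electronic energy above the reactant at its lowest located minimum at ωB97M-V/def2-TZVP//B3LYP-D3(BJ)/def2-SVP in the gas phase of the chair path lies 2.3 kcal/mol below that of the boat path. And the end of the reaction, where both paths meet in one product? The reaction energy in electronic energy between the separate, relaxed molecules of the two sides at ωB97M-V/def2-TZVP//B3LYP-D3(BJ)/def2-SVP in the gas phase on the boat path, -35.2 kcal/mol, and that on the chair path, -35.2 kcal/mol, are about the same.

Now walk up to the saddle points themselves, and take one convention with you: charges are IAO charges and bond orders are Wiberg bond orders in the IAO basis, at B3LYP-D3(BJ)/def2-SVP. Where on the path do they stand? The transition state is early in both paths. Which of the two bonds has moved on in each? At the boat transition state, C7-C6 is less advanced than O3-C8, and at the chair transition state, C7-C6 is less advanced than O3-C8. What do you see when you lay the two structures over each other? The two paths are about the same in the mean share of their change in bond order that the two forming and breaking bonds have made, the charge on C7, the charge on O3, the charge on C8 and the charge on C6, all at the transition state. And what differs? The synchronicity at the chair transition state, 0.67, is larger than that at the boat transition state, 0.60. Finally, look once again at the two barriers: the barrier in electronic energy above the reactant at its lowest located minimum at B3LYP-D3(BJ)/def2-SVP in the gas phase on the boat path, 20.9 kcal/mol, is higher than that on the chair path, 19.2 kcal/mol.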